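The cyanomethyl member runs `N#C[CH2:5][C:2](=O)[CH:1]=[N+:6]=[N-:3]>>N#C[CH2:5][CH:1]=[C:2]=O.[N:6]#[N:3]`, and the propyl member runs `CC[CH2:5][C:2](=O)[CH:1]=[N+:6]=[N-:3]>>CC[CH2:5][CH:1]=[C:2]=O.[N:6]#[N:3]`.

The two reactions drawn here belong to one class: read from left to right, each is a Wolff rearrangement.

Both reactions start from the same core: a ketone carbon C2 joined to the diazo carbon C1, which carries one hydrogen and the nitrogen chain N6-N3. In the same step, C1-N6 breaks, C5-C2 breaks, C5-C1 forms, C2-C1 rises to a double bond, and N6-N3 rises to a triple bond. C2 keeps its oxygen. The one difference lies in the group on C2, which is attached through its methylene carbon C5: the cyanomethyl member has a cyano group on C5, and the propyl member has an ethyl group there. The changed group sits directly on C2, a reacting atom with a bond that breaks, and its own C5 is the atom that swaps one carbon partner for another. The products are a ketene, with the carbon chain now on C1, and dinitrogen from N6 and N3.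

No lower barrier is named where the two lie within 1.0 kcal/mol; a barrier means, for both members, the height above the reactant at its lowest located minimum; both media use one set of geometries, optimised in the gas phase; electronic energy and the level B3LYP-D3(BJ)/def2-SVP apply to every barrier here.

The barriers in the gas phase are 47.6 kcal/mol for the cyanomethyl member and 44.1 kcal/mol for the propyl member; the propyl member's is the lower by 3.5 kcal/mol.

The cyanomethyl member's barrier stands at 46.1 kcal/mol and the propyl member's at 43.4 kcal/mol in a conductor-like polarizable continuum model of acetonitrile; between the two lies a gap of 2.7 kcal/mol, the propyl member being the lower.

Between the gas phase and the conductor-like model of acetonitrile the two barriers move by -1.5 kcal/mol (the cyanomethyl member) and -0.7 kcal/mol (the propyl member): the gap (the propyl member's barrier less the cyanomethyl member's) goes from -3.5 kcal/mol to -2.7 kcal/mol and so moves by 0.8 kcal/mol.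

Over 65 counted pairs, made of 69 reactions of this class, the median size of a barrier's move is 0.5 kcal/mol, that of a gap's move 0.3 kcal/mol; 0.7 kcal/mol or less is the move of eight gaps in ten; taken over the 24 pairs whose gap is called in the gas phase: the same order in the conductor-like model of acetonitrile in 19, the other order in none, too close to call in 5; this pair is one of those counted.

With a further pair of the class in view, the gap in the conductor-like model of acetonitrile is usually found within 0.7 kcal/mol of the gap in the gas phase; a barrier by itself moves by 0.5 kcal/mol in the median, more than a gap (0.3 kcal/mol) but less than twice as far; these numbers are on the change of medium alone, not on how true the continuum model is.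

This pair's own move of the gap, 0.8 kcal/mol, lies beyond the 0.7 kcal/mol that covers eight cases of ten; the propyl member has the lower barrier in the gas phase and in the conductor-like model of acetonitrile alike: the order holds.

How often such an estimate holds was counted on some computed cases of the class; for further cases it may hold less often.

The gas-phase barriers are better taken from ωB97M-V/def2-TZVP, which on the same geometries gives 37.7 kcal/mol for the cyanomethyl member and 33.8 kcal/mol for the propyl member.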